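Exam question: for the reaction `C[N-:9][N+:3]#[C:6]c1ccccc1.COC[C:2]#[CH:1]>>COC[c:2]1[c:6](-c2ccccc2)[n:3][n:9](C)[cH:1]1`, how high is the barrier, where does the transition state lie, and how do the two new bonds change along the path?

The bonds change in a ring of five reacting atoms: C6, N3 and N9 come from `C[N-:9][N+:3]#[C:6]c1ccccc1`, while C2 and C1 come from `COC[C:2]#[CH:1]`. In the drawn structure of `C[N-:9][N+:3]#[C:6]c1ccccc1`, N9 carries the methyl group and a formal negative charge, N3 carries a formal positive charge and a triple bond to C6, and C6 carries the phenyl ring. In `[CH:1]#[C:2]COC`, C2 carries the methoxymethyl group and a triple bond to C1, and C1 is the terminal carbon with its hydrogen. The step drawn here, read from left to right, is a 1,3-dipolar cycloaddition of a nitrile imine to an alkyne.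

Two bonds form, C6-C2 and N9-C1. C6 is joined to C2 and N9 to C1, so a ring closes. In the drawn product `COC[c:2]1[cH:1][n:9](C)[n:3][c:6]1-c1ccccc1`, the ring runs from C2 through C6, N3, N9 and C1 back to C2, and neither N3 nor N9 carries a formal charge. The phenyl ring stands on C6, the methyl group on N9 and the methoxymethyl group on C2.

For the path, barriers are counted from the complex of the two partners; unless something else is named they are given in electronic energy, in the gas phase, at B3LYP-D3(BJ)/def2-SVP. For the bonds, bond orders are Wiberg bond orders in the IAO basis and charges are IAO charges.

Where does the transition state lie? The transition state lies at 22% of the stretch of the path in which the bonds change. The atoms to look at there are C6 and C2, and N9 and C1. At 22% of the stretch of the path in which the bonds change the electronic energy at B3LYP-D3(BJ)/def2-SVP in the gas phase is 7.4 kcal/mol above the complex of the two partners, with C6-C2 at 2.41 Å (bond order 0.20), N9-C1 at 2.33 Å (0.21).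

Which of the two forming bonds has come further at the transition state? At the transition state, N9-C1 and C6-C2 are about equally far along.

How far have the bond changes come there on average? Judged by how far the bond changes have come at the transition state, 15% on average (under 40% early, over 60% late), the transition state is early; the per cent of the stretch says where it lies on the way, which is another measure.

How high is the barrier? The calculation gives a barrier above the complex of the two partners, in electronic energy at B3LYP-D3(BJ)/def2-SVP in the gas phase that comes to 7.4 kcal/mol. Beside it stands a barrier above the complex of the two partners, in electronic energy at ωB97M-V/def2-TZVP//B3LYP-D3(BJ)/def2-SVP in the gas phase that comes to 9.4 kcal/mol.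

Do N9-C1 and C6-C2 change together or one after the other? Along the path N9-C1 and C6-C2 change together. Along the path the bonds change in one stage.

Look again at the atom pairs C6 with C2 and N9 with C1. At 50% of the stretch of the path in which the bonds change the electronic energy at B3LYP-D3(BJ)/def2-SVP in the gas phase is 6.8 kcal/mol below the complex of the two partners, with C6-C2 at 2.05 Å (bond order 0.62), N9-C1 at 1.99 Å (0.62). The point at 50% of that stretch is not the path's end: its energy stands 100.8 kcal/mol above the minimum at the product end of the path. The step has a -107.6 kcal/mol reaction energy between the minima at the two ends of the path, in electronic energy at B3LYP-D3(BJ)/def2-SVP in the gas phase.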